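`N#C[C:10]1=[C:4](C#N)[C@H:11]2[CH:6]=[CH:7][C@@H:5]1[CH2:3][CH2:9]2`

You see two cyano groups in this step as drawn, one on C4 and one on C10, and those two carbons stand next to the reacting atoms C11 and C5: `N#C[C:10]1=[C:4](C#N)[C@H:11]2[CH:6]=[CH:7][C@@H:5]1[CH2:3][CH2:9]2>>N#C[c:10]1[c:4](C#N)[cH:11][cH:6][cH:7][cH:5]1.[CH2:3]=[CH2:9]`. As drawn, from left to right, this step is a retro-Diels-Alder loss of an alkene from a bicyclooctadiene to an arene. What is the molecule on the left? It is a bicycle with C11 and C5 as bridgeheads, joined by three two-carbon bridges. One bridge is the double bond C4-C10 with its cyano groups, one is the double bond C7-C6, with a hydrogen on each of its carbons, and one is the saturated pair C3-C9. And on the right? You have two molecules: a benzene ring with cyano groups on the neighbouring carbons C4 and C10, and ethene, made of C3 and C9. Which bonds are gone? C11-C9 and C5-C3 break, one at each bridgehead. What sits at those bonds? C11 and C5 each carry one hydrogen, and their partners, C9 and C3, are methylene carbons with two hydrogens each. Which bonds are new? No pair of atoms is newly joined. C3-C9 rises to a double bond. C11, C4, C10, C5, C7 and C6 make up the six-membered ring of the arene. Electronic energies in the gas phase are used throughout; reaction energies are differences between the separate, relaxed molecules of the two sides; one set of geometries, optimised at B3LYP-D3(BJ)/def2-SVP, serves both levels. From B3LYP/def2-SVP to B3LYP-D3(BJ)/def2-SVP this step's reaction energy goes from -4.8 kcal/mol to 2.4 kcal/mol: the reaction energy shifts by +7.2 kcal/mol; so the reaction energy changes sign with the level. In this class, with 149 steps counted, the shift has a median of +8.0 kcal/mol, eight of ten from +7.2 kcal/mol to +9.4 kcal/mol; among those counted, this step lies at the lower end of that span. With a further step of this class in hand, the reaction energy at B3LYP-D3(BJ)/def2-SVP is estimated as the one at B3LYP/def2-SVP plus 8.0 kcal/mol, give or take 1.4 kcal/mol, as far as that span reaches from the median; the margin is on the shift between the two levels alone, not on how accurate either level is. On this step: -4.8 kcal/mol plus 8.0 kcal/mol gives 3.2 kcal/mol, where B3LYP-D3(BJ)/def2-SVP gives 2.4 kcal/mol, 0.8 kcal/mol away, inside the margin.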